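What can be trusted before any calculation? The drawing: `[F:9][C:7][F:3].CC(C)(c1ccc([N+](=O)[O-])cc1)[C:1]#[CH:8]>>CC(C)(c1ccc([N+](=O)[O-])cc1)[C:1]1=[CH:8][C@@:7]1([F:9])[F:3]`. C7 bears F9 and F3 and no other group. C8 is the terminal alkyne carbon and bears one hydrogen. C1 is joined to a quaternary carbon that holds two methyl groups and a nitrophenyl ring. The bonds C7-C8 and C7-C1 form in the same step, and C8-C1, triple on the left, is drawn double on the right. The product holds a three-membered ring with both fluorines on one corner.

The step drawn here, read from left to right, is an addition of a singlet carbene to an alkyne (a cyclopropene forms).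

What should this cost? The forecaster reasoned that fluorine lone pairs would fill the empty orbital on C7. It reasoned that this donation would leave the carbene sluggish. An alkyne should also be a poorer partner than an alkene. The forecaster judged the nitrophenyl group too remote to matter much for the triple bond. The forecaster expected a barrier typical of this carbene at an unactivated alkyne.

And what should the step release? The forecaster reasoned that two new sigma bonds would replace one pi bond. It expected the tight ring with its double bond to cost energy, and it expected a further cost from the fluorine donation lost at a tetrahedral C7. It concluded that the step should clearly release energy, though less than an addition to an alkene would.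

What has to be fixed before any energy means anything? The level is ωB97M-V/def2-TZVP//B3LYP-D3(BJ)/def2-SVP in the gas phase and the energies are given in electronic energy, unless something else is named; a barrier is counted from the separated molecules.

How high is the climb? The calculation gives an 11.4 kcal/mol barrier in electronic energy above the separated molecules at ωB97M-V/def2-TZVP//B3LYP-D3(BJ)/def2-SVP in the gas phase. The blind forecast of 14.0 kcal/mol for the barrier in electronic energy above the separated molecules at ωB97M-V/def2-TZVP//B3LYP-D3(BJ)/def2-SVP in the gas phase came out 2.6 kcal/mol too high.

Is the bare electronic energy enough? Zero-point energy is the vibrational energy that a molecule keeps even in its lowest state. With that term the saddle point stands at a 12.1 kcal/mol barrier in electronic energy with zero-point energy above the separated molecules at ωB97M-V/def2-TZVP//B3LYP-D3(BJ)/def2-SVP in the gas phase. Next comes an 11.7 kcal/mol barrier in enthalpy above the separated molecules at ωB97M-V/def2-TZVP//B3LYP-D3(BJ)/def2-SVP in the gas phase. What of free energy? The harmonic treatment brings a 23.6 kcal/mol barrier in free energy (harmonic, 1 atm) above the separated molecules at ωB97M-V/def2-TZVP//B3LYP-D3(BJ)/def2-SVP in the gas phase. The low modes need their own check, and that check brings a 24.4 kcal/mol barrier in free energy (low modes after Grimme, 1 atm) above the separated molecules at ωB97M-V/def2-TZVP//B3LYP-D3(BJ)/def2-SVP in the gas phase. A change of standard state yields a 21.7 kcal/mol barrier in free energy (harmonic, 1 M) above the separated molecules at ωB97M-V/def2-TZVP//B3LYP-D3(BJ)/def2-SVP in the gas phase. With both changes in place the step has a 22.5 kcal/mol barrier in free energy (low modes after Grimme, 1 M) above the separated molecules at ωB97M-V/def2-TZVP//B3LYP-D3(BJ)/def2-SVP in the gas phase.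

What does the method itself contribute? With the saddle point and the minima on both sides kept as optimised at B3LYP-D3(BJ)/def2-SVP, the barrier in electronic energy above the separated molecules in the gas phase comes to 4.1 kcal/mol at B3LYP-D3(BJ)/def2-SVP, 7.6 kcal/mol at B3LYP-D3(BJ)/def2-TZVP, 8.2 kcal/mol at M06-2X/6-311+G(d,p), 8.1 kcal/mol at ωB97X-D/def2-SVP and 11.4 kcal/mol at ωB97M-V/def2-TZVP. Item by item, set against B3LYP-D3(BJ)/def2-SVP, B3LYP-D3(BJ)/def2-TZVP//B3LYP-D3(BJ)/def2-SVP raises the barrier, counted from the separated molecules, by 3.5 kcal/mol, both in electronic energy in the gas phase. Likewise, set against B3LYP-D3(BJ)/def2-SVP, M06-2X/6-311+G(d,p)//B3LYP-D3(BJ)/def2-SVP raises the barrier, counted from the separated molecules, by 4.1 kcal/mol, both in electronic energy in the gas phase. A third comparison remains: set against B3LYP-D3(BJ)/def2-SVP, ωB97X-D/def2-SVP//B3LYP-D3(BJ)/def2-SVP raises the barrier, counted from the separated molecules, by 4.0 kcal/mol, both in electronic energy in the gas phase.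

Where does the step lead? The path has a reaction energy in electronic energy between the minima at the two ends of the path at ωB97M-V/def2-TZVP//B3LYP-D3(BJ)/def2-SVP in the gas phase that comes to -47.1 kcal/mol. It also has a reaction energy in electronic energy between the minima at the two ends of the path at B3LYP-D3(BJ)/def2-SVP in the gas phase that comes to -53.4 kcal/mol. The two sides show a reaction energy in electronic energy between the separate, relaxed molecules of the two sides at ωB97M-V/def2-TZVP//B3LYP-D3(BJ)/def2-SVP in the gas phase that comes to -50.5 kcal/mol. The blind forecast of -35.0 kcal/mol for the reaction energy in electronic energy between the separate, relaxed molecules of the two sides at ωB97M-V/def2-TZVP//B3LYP-D3(BJ)/def2-SVP in the gas phase came out 15.5 kcal/mol too high.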